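Start with the ring of atoms in which the bonds change: in `C=CC[N+:4](=[CH2:3])[O-:2].COC(=O)[CH:5]=[CH2:6]>>C=CC[N:4]1[CH2:3][C@H:5](C(=O)OC)[CH2:6][O:2]1`, the reacting atoms O2, N4, C3, C5 and C6 form a ring of five atoms at the transition state, and that transition state is endo, with the ester carbonyl group s-cis to the reacting double bond beside it. I take the two partners one at a time, the way I read any scheme. One partner is a nitrone: N4 carries the allyl group, a double bond to the methylene carbon C3 and a single bond to O2, with a formal plus on N4 and a formal minus on O2. The other partner is methyl acrylate: C5 carries the ester group and a hydrogen, and a double bond joins it to the methylene end C6. Three atoms of the nitrone, C3, N4 and O2, and two of the acrylate, C5 and C6, do all the work.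

Now walk round the ring. C3-C5 forms, so the methylene carbon of the nitrone ends up on the carbon that bears the ester group. O2-C6 forms, so the oxygen ends up on the methylene end of the acrylate. Those are the two new bonds, and both close the same ring. C3-N4 drops to a single bond, and C5-C6 drops to a single bond. N4 stays bonded to O2, and the formal charges on N4 and O2 are gone in the product as drawn. The product holds a saturated ring of five atoms, running N4, C3, C5, C6 and O2. C5 lies between C3 and C6, so the ester group stands on the ring carbon that touches neither N4 nor O2. C5 now carries four different groups and is a stereocentre in the product as drawn. The allyl group on N4 keeps its double bond, and the methyl ester comes through as drawn.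

Each number in a solvent rests on single points at the gas-phase geometries, in electronic energy at B3LYP-D3(BJ)/def2-SVP, and is set against the gas phase; the barrier is counted from the complex of the two partners; up to 0.5 kcal/mol counts as about the same. The calculation gives a barrier of 9.6 kcal/mol in the gas phase. In acetonitrile the conductor-like model raises the barrier by 1.1 kcal/mol and SMD raises it by 0.8 kcal/mol. In toluene the conductor-like model raises the barrier by 0.6 kcal/mol and SMD raises it by 0.5 kcal/mol: the second counts as about the same as in the gas phase. In the conductor-like model the barrier comes out about the same in acetonitrile and in toluene: 0.5 kcal/mol apart. The charges are IAO charges. The labelled atoms are C3, N4 and O2 of the nitrone and C5 and C6 of the acrylate: C3-C5 forms, O2-C6 forms, C3-N4 drops to a single bond and C5-C6 drops to a single bond. Signs aside, the labelled atoms bear 0.28 e less charge at the transition state than at the reactant end of the path. Take 100 steps computed alike whose labelled atoms bear over 0.10 e less charge, signs aside, at the transition state: acetonitrile in the conductor-like model lowers the barrier in 31 of them, leaves it about the same in 36 and raises it in 33; this step is among the 33 with the higher barrier; in SMD acetonitrile raises this step's barrier.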